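The starting structure `[H]/[O+]=[CH:1]\[N:3](C(C)(C)C)[O-:6]` is an open chain. C1 carries one hydrogen, a double bond to a protonated oxygen that bears the formal positive charge, and a single bond to N3. N3 in turn holds a tert-butyl group and the oxygen O6, which bears the formal negative charge. O6 and C1 are thus both attached to N3 and have no bond to each other. In the product `CC(C)(C)[N:3]1[O:6][CH:1]1O` the formal charges are gone, the protonated oxygen has become a hydroxyl group on C1, and a ring of three atoms is drawn, made of one carbon, one nitrogen and one oxygen.

Reading one structure against the other, a single new bond appears: C1-O6 forms. No bond of the drawn skeleton is lost, and the tert-butyl group and the hydrogen on the hydroxyl oxygen stay where they are.

Several things are open. How high is the barrier to this ring closure? Where along the path does the transition state lie? How long is C1-O6 at different points of the path, and what bond order does it have there? Does the path run through in one go?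

Two conventions come in at this place. For the energies, what follows is electronic energy at B3LYP-D3(BJ)/def2-SVP in the gas phase wherever nothing else is named, with each barrier counted from the minimum at the reactant end of the path. For the electronic structure, the charges are IAO charges and the bond orders are of Wiberg's kind, in the IAO basis.

The path is followed from the reactant end, and the thing to look at throughout is the distance between the anionic oxygen and the carbon next to the nitrogen. A point near the start of the stretch gives the positions of these two atoms and the energy that goes with them: 23% into the stretch of the path in which the bonds change, the electronic energy at B3LYP-D3(BJ)/def2-SVP in the gas phase stands at 52.4 kcal/mol above the minimum at the reactant end of the path; C1-O6 is 2.01 Å long (bond order 0.36).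

The next matter is the top of the profile. On its location, the transition state lies at 36% of the stretch of the path in which the bonds change, and judged by how far the bond changes have come, the transition state is early. The height of the saddle point comes out as a 55.0 kcal/mol barrier in electronic energy above the minimum at the reactant end of the path at B3LYP-D3(BJ)/def2-SVP in the gas phase. A single-point energy on the same geometries yields a 54.2 kcal/mol barrier in electronic energy above the minimum at the reactant end of the path at ωB97M-V/def2-TZVP//B3LYP-D3(BJ)/def2-SVP in the gas phase.

Beyond the saddle point the question of progress can be put to the new bond itself. In the calculation, C1-O6 is half changed at 50% of the stretch of the path in which the bonds change. As for the form of the profile, the path runs in one stage.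

What remains is the product end, where the ring of the drawn product is the reference and the same pair of atoms is again the place to look. Close to the end of the stretch the computed geometry and energy are as follows for the ring bond: 96% into the stretch of the path in which the bonds change, the electronic energy at B3LYP-D3(BJ)/def2-SVP in the gas phase stands at 26.4 kcal/mol above the minimum at the reactant end of the path; C1-O6 is 1.46 Å long (bond order 0.88).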